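Let us start with the bonds that form and break in the step on your desk: `C=C(C)CC[C@H](O)[C@@]1(C)C[C@@H]2OC(=O)C(=C)[C@@H]2C[C:6]1=[O:4].[RuH:1]<-1<-2<-3<-4<-5<-6(<-[cH]7[cH]6[cH]2[cH]5[cH]4[cH]37)[O]CC[NH:3]1C>>C=C(C)CC[C@H](O)[C@@]1(C)C[C@@H]2OC(=O)C(=C)[C@@H]2C[C@H:6]1[OH:4].[Ru:1]<-1<-2<-3<-4<-56([O]CC[N:3]6C)<-[cH]6[cH]5[cH]4[cH]1[cH]2[cH]63`. As the drawing has it, C6-H1 and O4-H3 form while Ru1-H1 and N3-H3 break. Think of it as a handover between the catalyst and the ketone. The neural network potential OrbMol v2 supplied geometries and energies. Now look at the metal. the ligands of Ru1 at the start include benzene and an amino alkoxide. The benzene ring sits side-on across Ru1 through all its carbons. The alkoxide oxygen and N3 both hold Ru1, and an ethane bridge joins them, closing a chelate ring. N3 also holds a methyl group and H3, and Ru1 holds H1.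

On the other partner, the carbonyl is C6 double-bonded to O4, in a carbocycle fused to a lactone that carries an exocyclic methylene group. The ring carbon beside C6 holds a methyl group and a side chain with a free hydroxyl group and a terminal alkene. The drawn change leaves the lactone, its methylene group and the side chain alone, and the end drawing gives C6 a set configuration as a new stereocentre. What happens here is the reduction of a carbonyl group by a ruthenium hydride and the amine bound beside it. At the end the ruthenium holds benzene, the alkoxide oxygen and N3 with its methyl group, and the ketone has become a secondary alcohol.

The drawing leaves some things open. Do the partners stay together as a unit, or do they part at either end? Do the hydride and the proton cross in a single event, or does the hydride go ahead? How far along is each hydrogen on the way over? And what does the climb cost?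

Take the shape first. The two drawn molecules make up a single complex at the start and at the end. No bond lengths are given for the start and the end, as too few were checked. The detail lies in the middle of the path. Take the hydride first: at the top C6-H1 comes to 1.23 Å, and Ru1-H1 is 1.96 Å at the top. Now the proton: at the top O4-H3 reads 1.43 Å, and at the top N3-H3 stands at 1.11 Å. The line-up of each transfer comes next: the angle Ru1-H1-C6 measures 153° at the top, and the angle N3-H3-O4 is 170° at the top. O4-C6 comes to 1.32 Å at the top, and Ru1-N3 stands at 2.11 Å at the top. At the transition state the hydride lies nearer to carbon than to the metal but still bridges both, and the proton is on the move. A stop on the way, at an ion pair in which only the hydride has moved, is not ruled out by this method, and it would mean a second saddle point.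

Then the energies. OrbMol v2 was fitted to ωB97M-V/def2-TZVPD; a small network trained at that level on like steps corrected the electronic energies. The electronic energies include no zero-point energy, and a hydrogen moves in this step. The scale is gas-phase electronic energy, from the starting form. This step has an activation barrier of 11.7 kcal/mol. The barrier starts from one conformer and arrangement of the partners, and a lower one may exist. The complex at the finish faces a return barrier of 9.4 kcal/mol. Counted from the start, the final form is 2.3 kcal/mol higher.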